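I start with what is drawn. The reactant is `CNCC(C)C#N`, with labels `CNC[CH:7](C)[C:9]#[N:1]`. C7 is a carbon with one hydrogen. It carries a methyl group, a methylene group that leads on to a methylamino group, and the cyano carbon C9. C9 is triply bonded to N1. The product is `[C-:9]#[N+:1][CH:7](C)CNC`. There the same C7 is attached to N1, the nitrogen bears a formal positive charge, and C9 sits at the end with a formal negative charge. The triple bond between C9 and N1 is drawn on both sides. The amine nitrogen is two bonds away from C7 and is drawn unchanged.

I commit to the bookkeeping. C7-C9 breaks. C7-N1 forms. Nothing else on the list changes.

Now, what would one expect from the structures alone? The forecaster pictured the cyano unit staying intact while C7 moves across it. It reasoned that C7 would be partly bonded to both C9 and N1 at the top, so the two bonds should change together. The forecaster concluded that no intermediate would appear, so the path should run in one stage. The forecaster judged the product to be the costlier isomer, so the transition state was expected to be late. The forecaster argued that a strong bond would have to be largely severed with only weak bridging in return, and it expected the groups on C7 to ease the climb somewhat.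

Time for numbers. I fix the conventions and move on: what follows is electronic energy at B3LYP-D3(BJ)/def2-SVP in the gas phase wherever nothing else is named, with each barrier counted from the minimum at the reactant end of the path. Also, bond orders are Wiberg bond orders in the IAO basis and charges are IAO charges.

I walk the path from the reactant end. What I look at is C7 and its distance to each end of the cyano unit. At the start of the stretch, 1% into the stretch of the path in which the bonds change, the electronic energy at B3LYP-D3(BJ)/def2-SVP in the gas phase stands at 32.7 kcal/mol above the minimum at the reactant end of the path; C7-N1 is 2.31 Å long (bond order 0.05), C7-C9 is 1.53 Å long (0.95).

Next question: where do the same two distances stand at the far end? There, 98% into that stretch the energy stands at 35.7 kcal/mol; C7-N1 is 1.50 Å long (bond order 0.90), C7-C9 is 2.31 Å long (0.06).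

Between these two points lies the top. How high is it? The path's own summit amounts to a 60.2 kcal/mol barrier in electronic energy above the minimum at the reactant end of the path at B3LYP-D3(BJ)/def2-SVP in the gas phase. A single-point energy on the same geometries yields a 55.5 kcal/mol barrier in electronic energy above the minimum at the reactant end of the path at ωB97M-V/def2-TZVP//B3LYP-D3(BJ)/def2-SVP in the gas phase.

Now I settle the accounts, one at a time. On the height: the blind forecast of 46.0 kcal/mol for the barrier in electronic energy above the minimum at the reactant end of the path at B3LYP-D3(BJ)/def2-SVP in the gas phase lies 14.2 kcal/mol under the calculated value. The blind forecast that the path would run in one stage holds: the path runs in one stage. As for where the summit sits, the forecast that the transition state would be late does not hold: judged by how far the bond changes have come, the transition state is central. That leaves the sequence of C7-C9 and C7-N1, where the forecast that the two bonds would change together along the path is left without a verdict here.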